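`F[C:9]([CH:6]=[CH2:1])=[CH2:4].C[C:3](c1ncco1)=[S:5]`

Two bonds have to be made, C4-C3 and C1-S5, in this reaction: `F[C:9]([CH:6]=[CH2:1])=[CH2:4].C[C:3](c1ncco1)=[S:5]>>C[C@:3]1(c2ncco2)[CH2:4][C:9](F)=[CH:6][CH2:1][S:5]1`. As drawn, from left to right, this step is a hetero-Diels-Alder reaction of a diene with a thiocarbonyl compound. The diene is a chain of four carbons in the order C1, C6, C9, C4, drawn with double bonds at C6-C1 and C4-C9 and a single bond at C9-C6. Fluorine is its one substituent, on C9; C1 and C4 are methylene ends, and C6 bears one hydrogen. In the thiocarbonyl partner, S5 is double-bonded to C3, and C3 carries a methyl group and an oxazole ring, attached through the ring carbon between nitrogen and oxygen. One methylene end of the diene, C4, bonds to the thiocarbonyl carbon, and the other, C1, bonds to sulfur. C3-S5, C4-C9 and C6-C1 each drop to a single bond, and C9-C6 rises to a double bond. The product has a new six-membered ring containing one sulfur and five carbons. C3 is now a stereocentre bearing methyl, oxazole, C4 and S5, drawn in one configuration, and the fluorine stands on the new ring double bond.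
Barriers from the separated molecules, in electronic energy, in the gas phase, on geometries optimised at B3LYP-D3(BJ)/def2-SVP. This step's barrier reads 5.8 kcal/mol at B3LYP-D3(BJ)/def2-SVP and 11.5 kcal/mol at ωB97M-V/def2-TZVP, a move by +5.7 kcal/mol. In its class 148 steps are computed alike, median move +6.1 kcal/mol; eight of ten of those steps lie between +3.9 kcal/mol and +7.2 kcal/mol: this step lies inside that span. Take what B3LYP-D3(BJ)/def2-SVP gives for the barrier of a next step computed alike, add the class's median, and the result estimates the ωB97M-V/def2-TZVP barrier within an allowance of 2.2 kcal/mol: the sum lay that near in eight of ten or more of the steps counted. The bare distance between this step's two barriers is 5.7 kcal/mol; once the median is added the distance is 0.4 kcal/mol (the sum: 11.9 kcal/mol): within the allowance. The 148 steps counted do not include this step.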